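`C[B:6](C)[C@@H:4]1[CH:7]=[CH:1][CH:9]=[C:8]1c1ccc(C#N)cc1`

Start with what sits at the reacting atoms, as you can read it from the drawing. C4 is a ring carbon that carries one hydrogen and a dimethylboryl group, whose boron is labelled B6. Its ring neighbour C8 bears a para-cyanophenyl group. Here is the reaction: `C[B:6](C)[C@@H:4]1[CH:7]=[CH:1][CH:9]=[C:8]1c1ccc(C#N)cc1>>C[B:6](C)[C@:8]1(c2ccc(C#N)cc2)[CH:4]=[CH:7][CH:1]=[CH:9]1`. As drawn, from left to right, this step is a [1,5]-sigmatropic shift of a boryl group around a cyclopentadiene ring.

Now take the reactant as a whole. What does the ring look like? It has five carbons, in the order C4, C7, C1, C9, C8, and C8 closes back onto C4 through a single bond. Two double bonds lie in this ring, one between C7 and C1 and one between C9 and C8, and C4 is its one saturated carbon. Boron has three carbon neighbours: the two methyl carbons and C4.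

Which bonds have to change? Start at boron: B6-C4 breaks and B6-C8 forms, so the boryl group passes from one ring carbon to the adjacent one. What about the two double bonds? Both change place around the ring in the same step: C1-C7 drops to a single bond, C8-C9 drops to a single bond, C4-C7 rises to a double bond and C9-C1 rises to a double bond. The methyl groups stay on boron, and the cyano group stays on its aryl ring.

And what is new in the product? C8 is now the saturated ring carbon, and it bears both the boryl group and the aryl ring, while C4 keeps its hydrogen as its one substituent.

The geometries come from B3LYP-D3(BJ)/def2-SVP; the barriers, electronic energies in the gas phase, count from the reactant at its lowest located minimum. -1.0 kcal/mol: by so much this step's barrier moves from B3LYP/def2-SVP, 10.8 kcal/mol, to B3LYP-D3(BJ)/def2-SVP, 9.8 kcal/mol. Among the 38 steps of its class computed alike the median move is +0.1 kcal/mol; between -0.9 kcal/mol and +0.8 kcal/mol lie eight of ten: this step lies under the lower end of that span. The class's median move, +0.1 kcal/mol, is small: what counts on a next step of this class computed alike is the allowance: the barrier at B3LYP/def2-SVP with the median added came within 1.0 kcal/mol of the barrier at B3LYP-D3(BJ)/def2-SVP in eight of ten or more of these steps. On this step itself 10.8 kcal/mol with the median added gives 10.9 kcal/mol, 1.1 kcal/mol from the 9.8 kcal/mol at B3LYP-D3(BJ)/def2-SVP: outside that allowance; with nothing added the two barriers lie 1.0 kcal/mol apart; this step is one of the 38 steps counted.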